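Which groups sit on the atoms that react? The reaction as drawn is `C[C:2](=[O:8])[CH:4]=[C:9]=[O:10].[CH:6]#[CH:3]>>C[c:2]1[o:8][cH:6][cH:3][c:9](=[O:10])[cH:4]1`. The step drawn here, read from left to right, is a [4+2] cycloaddition of an alpha-oxoketene with an alkyne to a 4H-pyran-4-one.

The alpha-oxoketene carries its groups along a short chain. C2 is a ketone carbon: it bears a methyl group and the doubly bonded oxygen O8, and it is joined to C4. C4 carries one hydrogen and links C2 to C9. C9 is the ketene carbon, with double bonds to C4 and to O10 and with no hydrogen. The alkyne has no substituent at all: C6 and C3 share a triple bond, and each carries one hydrogen.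

Which atoms of the two molecules become bonded? Two bonds form, each joining one atom of the alpha-oxoketene to one atom of the alkyne: O8-C6 and C9-C3. O8 and C9 are the two ends of the four-atom stretch O8, C2, C4, C9, and C6 and C3 are the two ends of the alkyne. No bond breaks as drawn.

What becomes of the bonds between these atoms? Along the stretch, O8-C2 drops to a single bond, C2-C4 rises to a double bond and C4-C9 drops to a single bond. C6-C3, a triple bond in the alkyne, is a double bond in the product.

What is new in the product? It has a ring of six atoms, five of them carbon and one oxygen. O8 is now the ring oxygen, with the methyl group on its neighbour C2. O10 stands as a carbonyl oxygen on C9, opposite O8 in the ring, and C4, C3 and C6 each bear one hydrogen.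

On geometries from B3LYP-D3(BJ)/def2-SVP throughout: electronic energies in the gas phase, with barriers from the separated molecules. From B3LYP-D3(BJ)/def2-SVP to ωB97M-V/def2-TZVP this step's barrier goes from 14.6 kcal/mol to 22.8 kcal/mol: by +8.2 kcal/mol. Eight of ten of the 47 steps of its class computed alike show a move between +6.1 kcal/mol and +8.3 kcal/mol, with a median of +7.3 kcal/mol: this step lies inside that span. In eight of ten or more of these steps the class's median, added to the barrier at B3LYP-D3(BJ)/def2-SVP, gave the barrier at ωB97M-V/def2-TZVP to within 1.2 kcal/mol: on a next step of the class computed alike allow for that much. Held against this step: the sum, 21.9 kcal/mol, lies 0.9 kcal/mol from the barrier at ωB97M-V/def2-TZVP, 22.8 kcal/mol: inside the allowance.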